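I start with what is drawn. The diene `C[C:4]1=[CH:3]C[CH:2]=[CH:1]1` is a five-membered ring with one methylene group between C3 and C2. C4 carries a methyl group. C3 and C2 are the ends of the diene. The alkene `COC(=O)[CH:9]=[CH2:6]` has the methyl ester group on C9, and C6 is a bare methylene end.

Now the bonds. C3-C9 forms and C2-C6 forms. C4-C1 rises to a double bond. C3-C4 drops to a single bond, and C1-C2 and C9-C6 each drop to a single bond as well. The reacting atoms make a ring of six at the saddle point, which is exo with the acrylate s-cis. The product is `COC(=O)[C@@H]1C[C@H]2C=C(C)[C@@H]1C2`, a bicycle with a methylene bridge.

What would one expect for the height? The forecaster reasoned that a diene locked in a ring keeps its ends close, so that reaching the saddle point should cost little. It reasoned that the ester on C9 would pull density from the alkene and speed the addition. The methyl group on C4 was expected to help weakly by pushing density into the diene. The forecaster thought that pressure from this methyl group next to the new C3-C9 bond would offset that help. For the reaction energy, the forecaster argued that trading two pi bonds for two sigma bonds should release a good deal of energy.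

I need a convention before I quote anything: what follows is electronic energy at ωB97M-V/def2-TZVP on geometries from B3LYP-D3(BJ)/def2-SVP in the gas phase wherever nothing else is named, with each barrier counted from the separated molecules. The calculation finds a barrier of 13.2 kcal/mol in electronic energy above the separated molecules at ωB97M-V/def2-TZVP//B3LYP-D3(BJ)/def2-SVP in the gas phase. On the height, the blind forecast of 16.0 kcal/mol for the barrier in electronic energy above the separated molecules at ωB97M-V/def2-TZVP//B3LYP-D3(BJ)/def2-SVP in the gas phase came out 2.8 kcal/mol too high. The far side of the step shows a reaction energy in electronic energy between the separate, relaxed molecules of the two sides at ωB97M-V/def2-TZVP//B3LYP-D3(BJ)/def2-SVP in the gas phase that comes to -31.4 kcal/mol. The blind forecast of -28.0 kcal/mol for the reaction energy in electronic energy between the separate, relaxed molecules of the two sides at ωB97M-V/def2-TZVP//B3LYP-D3(BJ)/def2-SVP in the gas phase came out 3.4 kcal/mol too high.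

Now I change the kind of energy, one at a time. Zero-point energy is the vibrational energy that a molecule keeps even in its lowest state. With it I get a barrier of 15.1 kcal/mol in electronic energy with zero-point energy above the separated molecules at ωB97M-V/def2-TZVP//B3LYP-D3(BJ)/def2-SVP in the gas phase. Enthalpy next: going from electronic energy to enthalpy at B3LYP-D3(BJ)/def2-SVP in the gas phase raises the barrier, counted from the separated molecules, by 1.2 kcal/mol. Then the free energy, where the same saddle point has a barrier of 28.1 kcal/mol in free energy (harmonic, 1 atm) above the separated molecules at ωB97M-V/def2-TZVP//B3LYP-D3(BJ)/def2-SVP in the gas phase. I commit to the size of that step: going from electronic energy to free energy (harmonic, 1 atm) at B3LYP-D3(BJ)/def2-SVP in the gas phase raises the barrier, counted from the separated molecules, by 14.9 kcal/mol. Treating the low modes differently leaves me with a barrier of 28.7 kcal/mol in free energy (low modes after Grimme, 1 atm) above the separated molecules at ωB97M-V/def2-TZVP//B3LYP-D3(BJ)/def2-SVP in the gas phase. The standard state is the remaining choice, and there I quote a barrier of 26.2 kcal/mol in free energy (harmonic, 1 M) above the separated molecules at ωB97M-V/def2-TZVP//B3LYP-D3(BJ)/def2-SVP in the gas phase. With both changes in place the saddle point carries a barrier of 26.8 kcal/mol in free energy (low modes after Grimme, 1 M) above the separated molecules at ωB97M-V/def2-TZVP//B3LYP-D3(BJ)/def2-SVP in the gas phase.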